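Which groups sit on or next to the reacting atoms? The reaction as drawn is `C[c:5]1[cH:3][cH:6]c(=O)o[cH:7]1.COB(OC)[C:9]#[CH:8]>>COB(OC)[C:9]1=[CH:8][C@H:6]2C(=O)O[C@@H:7]1[C:5](C)=[CH:3]2`. As drawn, from left to right, this step is a Diels-Alder reaction of a 2-pyrone with an alkyne.

What does the pyrone `C[c:5]1[cH:3][cH:6]c(=O)o[cH:7]1` carry? Its ring has six members, five carbons and one oxygen. The reacting carbons form the chain C6, C3, C5, C7. C6 bears a hydrogen and is bonded to the ring carbonyl carbon. C7 bears a hydrogen and is bonded to the ring oxygen. Between them, C3 bears a hydrogen and C5 bears a methyl group.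

What does the alkyne `[CH:8]#[C:9]B(OC)OC` carry? C8 bears a hydrogen. C9 bears a dimethoxyboryl group, with the boron attached directly to C9 and two methoxy groups on the boron.

Which atoms meet? The labels pair C6 with C8 and C7 with C9. The hydrogen-bearing end of the alkyne joins the ring carbon beside the carbonyl group, and the boron-bearing end joins the ring carbon beside the ring oxygen.

Which bonds change? Two bonds form, C6-C8 and C7-C9. Inside the old ring, C3-C5 rises to a double bond, while C6-C3 and C5-C7 each drop to a single bond. The triple bond C8-C9 becomes a double bond. No bond breaks as drawn.

What is new in the product `COB(OC)[C:9]1=[CH:8][C@@H:6]2[CH:3]=[C:5](C)[C@H:7]1OC2=O`? The ester group of the old ring now bridges C6 and C7, each of which keeps its hydrogen and has gained a new carbon partner. The boron stays on C9, in the new double bond to C8.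

Barriers from the separated molecules, in electronic energy, in the gas phase, on geometries optimised at B3LYP-D3(BJ)/def2-SVP. This step's barrier reads 19.6 kcal/mol at M06-2X/def2-TZVP and 19.0 kcal/mol at ωB97M-V/def2-TZVP, a move by -0.6 kcal/mol. In its class, 30 steps computed alike, the same change comes to -0.6 kcal/mol in the median and to between -1.0 kcal/mol and -0.2 kcal/mol in eight of ten: this step lies inside that span. In eight of ten or more of these steps the class's median, added to the barrier at M06-2X/def2-TZVP, gave the barrier at ωB97M-V/def2-TZVP to within 0.4 kcal/mol: on a next step of the class computed alike allow for that much. On this step itself 19.6 kcal/mol with the median added gives 19.0 kcal/mol, 0.0 kcal/mol from the 19.0 kcal/mol at ωB97M-V/def2-TZVP: within that allowance; without the median added the miss is 0.6 kcal/mol; this step is itself among the 30 steps counted.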